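`C/[N:2]=[C:5](\C(F)(F)F)[O:6][c:3]1ccc(Cl)cc1`

Take the drawing in front of you and ask what has to happen. C3-N2 forms and C3-O6 breaks, while O6-C5 rises to a double bond and C5-N2 drops to a single bond. Here is the chloro case as drawn: `C/[N:2]=[C:5](\C(F)(F)F)[O:6][c:3]1ccc(Cl)cc1>>C[N:2]([C:5](C(F)(F)F)=[O:6])[c:3]1ccc(Cl)cc1`. Read the labels with care. C3 is a carbon of the benzene ring, O6 links it to C5, C5 carries the trifluoromethyl group, and N2 carries the methyl group. What does the ring do, then? It travels from one end of the chain O6, C5, N2 to the other, from oxygen to nitrogen. All twelve members make this move with the same four atoms.

What differs from member to member? One group, and you find it on the ring carbon opposite C3, three ring bonds away. It touches none of the four reacting atoms.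

Sort the twelve by the atom that joins this group to the ring. In the ethoxy, methoxy and methoxycarbonyloxy members that atom is oxygen, as in `CCOc1ccc(O/C(=N/C)C(F)(F)F)cc1` and `C/N=C(/Oc1ccc(OC(=O)OC)cc1)C(F)(F)F`. In the propanoyl, formyl and methoxycarbonyl members it is a carbonyl carbon, as in `CCC(=O)c1ccc(O/C(=N/C)C(F)(F)F)cc1` and `C/N=C(/Oc1ccc(C(=O)OC)cc1)C(F)(F)F`. The 2-furyl and 3-furyl members hang a ring of five atoms on the benzene ring, each through a different ring position, and the cyclopropyl member hangs on a ring of three. The methoxymethyl member joins through a methylene carbon, the nitro member through nitrogen, and the chloro member through chlorine itself.

What is open? How high is the climb for each member, how far have the bonds come at the transition state, and which measure goes along with the barrier?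

Begin with the climb. The level is ωB97M-V/def2-TZVP//B3LYP-D3(BJ)/def2-SVP in the gas phase and the energies are given in electronic energy, unless something else is named; a barrier is counted from the reactant at its lowest located minimum. Take two members you have just sorted apart: the barrier in electronic energy above the reactant at its lowest located minimum at ωB97M-V/def2-TZVP//B3LYP-D3(BJ)/def2-SVP in the gas phase for the chloro member, 43.8 kcal/mol, is lower than that for the ethoxy member, 46.1 kcal/mol. Now set an oxygen-joined group beside a carbonyl-joined one: the barrier in electronic energy above the reactant at its lowest located minimum at ωB97M-V/def2-TZVP//B3LYP-D3(BJ)/def2-SVP in the gas phase for the methoxycarbonyl member, 41.1 kcal/mol, is lower than that for the methoxy member, 46.0 kcal/mol. Stay among the carbonyl-joined members: the barrier in electronic energy above the reactant at its lowest located minimum at ωB97M-V/def2-TZVP//B3LYP-D3(BJ)/def2-SVP in the gas phase for the propanoyl member, 41.1 kcal/mol, and that for the formyl member, 40.4 kcal/mol, are about the same. Next, put a furyl group beside the third oxygen-joined member: the barrier in electronic energy above the reactant at its lowest located minimum at ωB97M-V/def2-TZVP//B3LYP-D3(BJ)/def2-SVP in the gas phase for the 3-furyl member, 43.8 kcal/mol, and that for the methoxycarbonyloxy member, 43.9 kcal/mol, are about the same. Then take the cyclopropyl and nitro members: the barrier in electronic energy above the reactant at its lowest located minimum at ωB97M-V/def2-TZVP//B3LYP-D3(BJ)/def2-SVP in the gas phase for the nitro member, 39.7 kcal/mol, is lower than that for the cyclopropyl member, 44.6 kcal/mol. Two members remain. The calculation gives a barrier for the 2-furyl member of 43.6 kcal/mol in electronic energy above the reactant at its lowest located minimum at ωB97M-V/def2-TZVP//B3LYP-D3(BJ)/def2-SVP in the gas phase. Next comes a barrier for the methoxymethyl member of 43.8 kcal/mol in electronic energy above the reactant at its lowest located minimum at ωB97M-V/def2-TZVP//B3LYP-D3(BJ)/def2-SVP in the gas phase. Across all twelve you have a range of 6.4 kcal/mol between the lowest and the highest value of the barrier in electronic energy above the reactant at its lowest located minimum at ωB97M-V/def2-TZVP//B3LYP-D3(BJ)/def2-SVP in the gas phase in the series.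

What does the saddle point look like? The bond orders are of Wiberg's kind, in the IAO basis and the charges are IAO charges, at B3LYP-D3(BJ)/def2-SVP. Where on the path does it stand? The transition state is central in all twelve members. How far have the two bonds at C3 come in the methoxy member? C3-N2 has covered 45% of the way to its product bond order at the transition state of the methoxy member, and C3-O6 has covered 50% of the way to its product bond order. At the transition state of the methoxy member, C3-O6 and C3-N2 are about equally far along. Turn to the nitro member: C3-N2 has covered 49% of the way to its product bond order at the transition state of the nitro member, and C3-O6 has covered 42% of the way to its product bond order.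

Now take the bond that breaks and ask how long it is at the transition state in each member. The oxygen-joined members have C3-O6 measuring 1.83 Å at the transition state of the ethoxy member, C3-O6 measuring 1.83 Å at the transition state of the methoxy member and C3-O6 measuring 1.81 Å at the transition state of the methoxycarbonyloxy member. The carbonyl-joined members have C3-O6 measuring 1.73 Å at the transition state of the propanoyl member, C3-O6 measuring 1.71 Å at the transition state of the formyl member and C3-O6 measuring 1.74 Å at the transition state of the methoxycarbonyl member. In the optimised structures of the ring-bearing members you find C3-O6 measuring 1.80 Å at the transition state of the 2-furyl member, C3-O6 measuring 1.81 Å at the transition state of the 3-furyl member and C3-O6 measuring 1.82 Å at the transition state of the cyclopropyl member. The remaining three have C3-O6 measuring 1.69 Å at the transition state of the nitro member, C3-O6 measuring 1.80 Å at the transition state of the chloro member and C3-O6 measuring 1.81 Å at the transition state of the methoxymethyl member. Does that distance go along with the barrier here? Among the twelve members, in every pair that differs in both, the lower barrier in electronic energy above the reactant at its lowest located minimum at ωB97M-V/def2-TZVP//B3LYP-D3(BJ)/def2-SVP in the gas phase goes with the shorter C3-O6 distance at the transition state; in twelve further pairs the barrier differs though that distance does not.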